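The bonds to make and break are named by the atom labels in `C[C:7]#[N+:5][CH2-:1].C1COC([C:3]#[N:2])O1>>C[C:7]1=[N:5][CH2:1][N:2]=[C:3]1C1OCCO1`. The step drawn here, read from left to right, is a 1,3-dipolar cycloaddition of a nitrile ylide to a cyano group. Two bonds form: C7-C3 and C1-N2. No pair of atoms loses its bond altogether, though C3-N2 is a triple bond on the reactant side and a double bond on the product side. The ylide is an open chain with C1 and C7 as the two carbons that take up new bonds, and N5 stands between them. C1 is a methylene end with a formal negative charge, N5 bears the formal positive charge, and C7 carries a methyl group. The ylide's carbon-nitrogen triple bond is drawn between N5 and C7. Its partner is a five-membered ring of three carbons and two oxygens, with a cyano group on the ring carbon that stands between the two oxygens. C3 is the carbon of that cyano group, and N2 is its nitrogen. The product side is a single neutral molecule with two five-membered rings, and every atom of both starting molecules is found in it. The new ring closes through C7, N5, C1, N2 and C3. In that ring the ylide's carbon-nitrogen triple bond appears as a double bond, and C1 is a methylene carbon with no formal charge. Geometries, harmonic frequencies and energies are all computed at B3LYP-D3(BJ)/def2-SVP in the gas phase; for both reaction energies the reactant side's energy is taken off the product side's: a difference between the separate, relaxed molecules of the two sides; in this class two molecules become one. A correction of +5.4 kcal/mol leads from this step's reaction energy of -67.9 kcal/mol in electronic energy to -62.5 kcal/mol with zero-point energy. Zero-point energy is what vibrations hold even at absolute zero, and the correction is its change from the reactant side to the product side; where two molecules join, part of their translation and rotation turns into new vibrations, which add to the product side's zero-point energy. Class aside, over 30,156 computed steps in which two molecules become one, none larger than 28 non-hydrogen atoms, the median of the corrections is +4.5 kcal/mol and four in five fall between +3.4 kcal/mol and +5.6 kcal/mol; for a similar step of a class not counted here the rule by the count of molecules says: add 4.5 kcal/mol to its electronic reaction energy; margin 1.1 kcal/mol. That margin comes from the classes counted, most of them cycloadditions, and holds less often outside them. In this class by itself 54 steps are counted: a median correction of +5.3 kcal/mol, with four in five from +5.0 kcal/mol to +5.9 kcal/mol; this step's own correction lies inside that range. On a further step of the class the estimate of the reaction energy with zero-point energy is its electronic reaction energy plus 5.3 kcal/mol, with a margin of 0.6 kcal/mol, and at least four in five of the counted corrections lie that near the median; both margins are on the correction between the two kinds of energy, neither on the level's own error. For this step the estimate by the count of molecules is -63.4 kcal/mol, the computed value -62.5 kcal/mol: 0.9 kcal/mol away, inside the count's margin of 1.1 kcal/mol. By the class's rule the estimate is -67.9 kcal/mol plus 5.3 kcal/mol, or -62.6 kcal/mol: a gap of 0.1 kcal/mol to the computed -62.5 kcal/mol, inside that rule's margin of 0.6 kcal/mol; on this step the class's rule is the closer of the two.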